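To get across `C[C:6]#[N+:7][N-:8]c1ccccc1.C[C:4]#[C:1]CO>>C[c:6]1[n:7][n:8](-c2ccccc2)[c:4](C)[c:1]1CO`, two bonds have to be made, C6-C1 and N8-C4, and nothing has to be broken off: every atom on the left is still there on the right. Two further bonds change without coming apart. C6-N7 is drawn as a triple bond in the nitrile imine `CC#[N+][N-]c1ccccc1`, and C1-C4 is drawn as a triple bond in the alkyne `CC#CCO`; in the product `Cc1nn(-c2ccccc2)c(C)c1CO` each of them is a bond of the ring.

The nitrile imine is a chain of three atoms, C6, N7 and N8. C6 carries a methyl group and is triple-bonded to N7, N7 carries a formal plus charge, and N8 carries a formal minus charge and the phenyl group. The two ends of that chain, C6 and N8, are the atoms that take on new partners. N7 in the middle gains no new neighbour; it keeps C6 and N8. The alkyne offers two carbons, C1 and C4. C4 carries a methyl group and C1 carries the hydroxymethyl group, so the two ends differ. As drawn, C6 goes to C1 and N8 goes to C4, which puts the phenyl-bearing nitrogen next to a methyl-bearing ring carbon and leaves C1 between the two methyl-bearing carbons, C6 and C4.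

Counted round, the new ring of the product has five members, three carbons and two nitrogens side by side. The product as drawn shows no formal charges. The hydroxy group and the phenyl ring stay as they are: no bond at them changes, and no hydrogen moves. The step as drawn joins the two ends of the nitrile imine to the two carbons of the alkyne.

Each number in a solvent rests on single points at the gas-phase geometries, in electronic energy at B3LYP-D3(BJ)/def2-SVP, and is set against the gas phase; the barrier is counted from the complex of the two partners; up to 0.5 kcal/mol counts as about the same. For these two partners the calculation finds a barrier of 10.2 kcal/mol in the gas phase. The conductor-like model raises the barrier by 1.1 kcal/mol in acetonitrile and raises it by 0.6 kcal/mol in toluene. SMD raises the barrier by 1.0 kcal/mol in acetonitrile and raises it by 0.3 kcal/mol in toluene: the second counts as about the same as in the gas phase. The conductor-like model and SMD lie within 0.5 kcal/mol of each other in the barrier, for each solvent. By charge is meant the IAO charge. The labelled atoms are C6, N7 and N8 of the nitrile imine and C1 and C4 of the alkyne: at them C6-C1 and N8-C4 form, and C6-N7 and C1-C4, each drawn triple on the left, become bonds of the ring. The labelled atoms bear about as much charge, whatever its sign, at the transition state as at the reactant end of the path. Of every 100 steps computed alike whose labelled atoms bear about as much charge, signs aside, at the transition state, acetonitrile in the conductor-like model lowers the barrier in 51, leaves it about the same in 33 and raises it in 16: this step is one of the 16 with the higher barrier; in SMD acetonitrile raises this step's barrier.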